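In `c1coc([C:5]#[N+:9][CH-:4][C:1](C2CC2)=[O:3])c1>>c1coc(-[c:5]2[o:3][c:1](C3CC3)[cH:4][n:9]2)c1`, the one bond to be made is C5-O3, and the drawing shows none that has to be broken. The carbonyl oxygen O3 is bonded to C1, which carries the cyclopropyl group. C1 is joined to C4, C4 to N9 and N9 to C5, and C5 carries the furan ring. Once C5-O3 closes, these atoms form a five-membered ring. C1-O3 drops to a single bond, C4-C1 rises to a double bond, and C5-N9, drawn triple in the reactant, drops to a double bond in the ring of the product. N9 carries a formal plus and C4 a formal minus in the reactant, and the product is neutral at both atoms. As drawn, from left to right, this step is a ring closure of a C-acyl nitrile ylide to an oxazole.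

How high is the climb to that ring? The saddle point and the minima on both sides were optimised at B3LYP-D3(BJ)/def2-SVP, in the gas phase. Now unless the sentence names something else, read every energy as electronic energy at B3LYP-D3(BJ)/def2-SVP in the gas phase and every barrier as measured from the reactant at its lowest located minimum. On these structures the closure of the ring has a 2.3 kcal/mol barrier in electronic energy above the reactant at its lowest located minimum at B3LYP-D3(BJ)/def2-SVP in the gas phase.

And what does the whole step release? The calculation places the two ends apart by a reaction energy that comes to -35.4 kcal/mol in electronic energy between the reactant and the product, each at its lowest located minimum at B3LYP-D3(BJ)/def2-SVP in the gas phase.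

How far do these values depend on the basis set? Every further level is a single point on the structures just named. The first one keeps the method of the geometry and swaps the basis set. For the ring closure it yields a 2.4 kcal/mol barrier in electronic energy above the reactant at its lowest located minimum at B3LYP-D3(BJ)/def2-TZVP//B3LYP-D3(BJ)/def2-SVP in the gas phase. In electronic energy in the gas phase, the change from B3LYP-D3(BJ)/def2-SVP to B3LYP-D3(BJ)/def2-TZVP//B3LYP-D3(BJ)/def2-SVP moves the barrier, counted from the reactant at its lowest located minimum, by 0.1 kcal/mol: the two values count as about the same. From reactant to product this single point has a reaction energy that comes to -33.3 kcal/mol in electronic energy between the reactant and the product, each at its lowest located minimum at B3LYP-D3(BJ)/def2-TZVP//B3LYP-D3(BJ)/def2-SVP in the gas phase.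

What happens with another basis set and the dispersion term left out? This single point assigns the closure a 2.1 kcal/mol barrier in electronic energy above the reactant at its lowest located minimum at B3LYP/6-31G(d)//B3LYP-D3(BJ)/def2-SVP in the gas phase. In electronic energy in the gas phase, the change from B3LYP-D3(BJ)/def2-SVP to B3LYP/6-31G(d)//B3LYP-D3(BJ)/def2-SVP moves the barrier, counted from the reactant at its lowest located minimum, by 0.2 kcal/mol: the two values count as about the same. Across the step it comes to a reaction energy that comes to -36.0 kcal/mol in electronic energy between the reactant and the product, each at its lowest located minimum at B3LYP/6-31G(d)//B3LYP-D3(BJ)/def2-SVP in the gas phase.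

Three levels remain, each built on a method of its own. What does each of them give for this saddle point?

The first of the three assigns it a 2.1 kcal/mol barrier in electronic energy above the reactant at its lowest located minimum at PBE0-D3(BJ)/def2-TZVP//B3LYP-D3(BJ)/def2-SVP in the gas phase. In electronic energy in the gas phase, the change from B3LYP-D3(BJ)/def2-SVP to PBE0-D3(BJ)/def2-TZVP//B3LYP-D3(BJ)/def2-SVP moves the barrier, counted from the reactant at its lowest located minimum, by 0.2 kcal/mol: the two values count as about the same. Its figure for the step as a whole is a reaction energy that comes to -40.8 kcal/mol in electronic energy between the reactant and the product, each at its lowest located minimum at PBE0-D3(BJ)/def2-TZVP//B3LYP-D3(BJ)/def2-SVP in the gas phase.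

The second of the three brings its own basis set as well, and the ring closure there has a 3.8 kcal/mol barrier in electronic energy above the reactant at its lowest located minimum at M06-2X/6-311+G(d,p)//B3LYP-D3(BJ)/def2-SVP in the gas phase. In electronic energy in the gas phase, the change from B3LYP-D3(BJ)/def2-SVP to M06-2X/6-311+G(d,p)//B3LYP-D3(BJ)/def2-SVP raises the barrier, counted from the reactant at its lowest located minimum, by 1.5 kcal/mol. For the step as a whole the calculation has a reaction energy that comes to -42.0 kcal/mol in electronic energy between the reactant and the product, each at its lowest located minimum at M06-2X/6-311+G(d,p)//B3LYP-D3(BJ)/def2-SVP in the gas phase.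

The third of the three completes the series, with a 1.4 kcal/mol barrier in electronic energy above the reactant at its lowest located minimum at ωB97M-V/def2-TZVP//B3LYP-D3(BJ)/def2-SVP in the gas phase. Between the two ends of the step it places a reaction energy that comes to -43.5 kcal/mol in electronic energy between the reactant and the product, each at its lowest located minimum at ωB97M-V/def2-TZVP//B3LYP-D3(BJ)/def2-SVP in the gas phase. Against the level of the geometry, in electronic energy in the gas phase, the change from B3LYP-D3(BJ)/def2-SVP to ωB97M-V/def2-TZVP//B3LYP-D3(BJ)/def2-SVP moves the barrier, counted from the reactant at its lowest located minimum, by 0.9 kcal/mol: the two values count as about the same.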